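Step to work through, `C/[C:4]([C:9](=O)[C:2](N)=O)=[CH:5]\N>>C[C@@:4]1([C:2](N)=O)[C:9](=O)[C@H:5]1N`: C9-C5 and C2-C4 have to be made, C9-C2 has to be broken. Steps of two public data sets, computed anew, with the same pattern of forming, breaking and order-changing bonds between the same elements make up its class.

Start with the reactant, an open chain with no ring in it. C4 carries a methyl group, is doubly bonded to C5 and singly bonded to C9. C5 carries one hydrogen and a primary amino group, and as drawn the amino group and the methyl group stand on the same side of the double bond. C9 is a ketone carbon: it holds its oxygen by a double bond and is bonded to both C4 and C2. C2 is the carbon of a primary amide group, and its one link to the rest of the chain is C9-C2. The two carbonyl carbons are directly joined, and every atom is neutral as drawn.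

Now the changes. C9-C2 breaks, and the amide group is attached to C4 through the new bond C2-C4. C9-C5 forms. C4-C5 drops to a single bond. C4-C9 is present on both sides of the arrow, and C9 keeps its oxygen. Reactant and product are isomers, with no atom gained or lost. At the saddle point the reacting atoms form a ring of four atoms.

The product is a cyclopropanone, with a new three-membered ring of C4, C5 and C9. C4 now bears the methyl group and the amide group, C5 the amino group and its hydrogen, and both are drawn as stereocentres.

Barriers from the minimum at the reactant end of the path, in electronic energy, in the gas phase, on geometries optimised at B3LYP-D3(BJ)/def2-SVP. +0.6 kcal/mol: by so much this step's barrier moves from M06-2X/def2-TZVP, 96.9 kcal/mol, to ωB97M-V/def2-TZVP, 97.5 kcal/mol. Among the 256 steps of its class computed alike the median move is +0.8 kcal/mol; between -0.4 kcal/mol and +2.1 kcal/mol lie eight of ten: this step lies inside that span. The barrier at M06-2X/def2-TZVP with the class's median added came within 1.3 kcal/mol of the barrier at ωB97M-V/def2-TZVP in eight of ten or more of these steps: allow for as much on a next step of the class. For this step the sum is 97.7 kcal/mol and the barrier at ωB97M-V/def2-TZVP 97.5 kcal/mol: 0.2 kcal/mol apart, within the allowance; taken as it is, the barrier at M06-2X/def2-TZVP misses that at ωB97M-V/def2-TZVP by 0.6 kcal/mol; this step is itself among the 256 steps counted.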